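What could the forecaster see, and what not? It saw the drawn structures, the list of bonds that change, the method and the medium. It saw no energy, no length, no bond order. I start where it started.

The reaction is `[OH:7][CH3:8].C=[CH:1][O:5]O>>[O:7]=[CH2:8].O[OH:5].C=[CH2:1]`. Partner A is `[CH3:8][OH:7]`, which bears O7, H7, C8 and H8, and partner B is `C=[CH:1][O:5]O`, which bears C1 and O5. I read the changes off the drawing. H8-C1 forms and H7-O5 forms. C8-H8 breaks, O7-H7 breaks, C1-O5 breaks. The reacting atoms close a ring of six atoms at the saddle point. The products are `C=O`, `OO` and `C=C`.

Now the forecast. The forecaster reasoned that a six-membered arrangement should be within reach geometrically. It reasoned that many bonds would have to change in one motion, and that an alkene carbon should accept a hydride-like hydrogen poorly. It expected some relief from the new carbonyl pi bond and from a bond to the peroxide oxygen that it mistook for a weak one: the bond that breaks, C1-O5, is a fairly strong vinyl C-O bond, and the weak O-O bond stays intact. From this weighing the forecaster concluded where the barrier should lie.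

For the geometry, the forecaster pictured the transfer of H8 as the main event, and it expected that transfer to be roughly balanced. The breaking bond from the methanol carbon should be stretched but still intact. The new bond to the vinyl carbon was expected to be slightly the longer of the two, since the forecaster thought the alkene carbon a reluctant acceptor. The forecaster judged that the reorganisation needed would put the transition state roughly midway.

I turn to the calculation, geometry before energy. I ask about the hydrogen that moves between the carbons. The optimised saddle point has H8-C1 measuring 1.22 Å at the transition state, against H8-C1 measuring 1.09 Å at the product end of the path. The blind forecast of 1.40 Å for H8-C1 at the transition state came out 0.18 Å too long. Next the bond that H8 leaves. It starts with C8-H8 measuring 1.11 Å at the reactant end of the path, and the saddle point shows C8-H8 measuring 1.50 Å at the transition state. For this length, the forecast of 1.35 Å for C8-H8 came out 0.15 Å too short, which counts as a hit.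

The other side of the ring comes next. There I find O7-H7 measuring 1.09 Å and H7-O5 measuring 1.35 Å. The carbon-oxygen bond of partner B shows C1-O5 measuring 1.77 Å.

Now the energy. A convention before any number: barriers are counted from the separated molecules; unless something else is named they are given in electronic energy, in the gas phase, at ωB97M-V/def2-TZVP//B3LYP-D3(BJ)/def2-SVP. How high is the climb? Computed, it comes out as a 78.2 kcal/mol barrier in electronic energy above the separated molecules at ωB97M-V/def2-TZVP//B3LYP-D3(BJ)/def2-SVP in the gas phase. The blind forecast of 40.0 kcal/mol for the barrier in electronic energy above the separated molecules at ωB97M-V/def2-TZVP//B3LYP-D3(BJ)/def2-SVP in the gas phase came out 38.2 kcal/mol too low.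

One question is left: how far have the bonds come at the saddle point? I need a measure: the charges are IAO charges and the bond orders are of Wiberg's kind, in the IAO basis, at B3LYP-D3(BJ)/def2-SVP. For the pair around H8, C8-H8 stands at 67% of its change in bond order at the transition state, and H8-C1 stands at 66% of its change in bond order. For the pair around H7, O7-H7 stands at 38% of its change in bond order, and H7-O5 stands at 36% of its change in bond order. Over the whole ring, on average the several forming and breaking bonds stand at 51% of their change in bond order. As to where the saddle point lies, the blind forecast that the transition state would be central holds: this is a central transition state.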